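The question is how high the barrier of the step `CN(C)[C:3]([O:5][C@H:9](C(=O)C(F)(F)F)[CH:8]=[CH2:4])=[CH2:2]>>CN(C)[C:3](=[O:5])[CH2:2][CH2:4]/[CH:8]=[CH:9]\C(=O)C(F)(F)F` stands, and which numbers can be quoted for one saddle point.

C3 carries a dimethylamino group, a double bond to the methylene end C2 and a single bond to O5. C9 carries O5, a trifluoroacetyl group and the vinyl carbon C8, whose double bond ends at C4. Reading across the arrow, C2-C4 forms and O5-C9 breaks, C3-O5 rises to a double bond, C9-C8 rises to a double bond, C2-C3 drops to a single bond and C8-C4 drops to a single bond. The step drawn here, read from left to right, is a Claisen-type [3,3]-sigmatropic rearrangement of an allyl vinyl or allyl aryl ether, sulfide or amine. At the transition state the reacting atoms form a ring of six atoms, in a boat, s-cis: the carbonyl group on C9 has its oxygen on the same side of its bond to C9 as the forming double bond C9-C8.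

From the structures, the dimethylamino group would push electron density into C2 and should ease the climb. The forecaster reasoned that the trifluoroacetyl group would loosen O5-C9 and ease its breaking. The forecaster expected a penalty for the boat, and it expected the s-cis arrangement to add to it. The forecaster expected the exchange of a carbon-oxygen single bond and two carbon-carbon double bonds for an amide carbonyl, a new carbon-carbon single bond and one conjugated alkene to be downhill. It reasoned that conjugation with the ketone would add to this, and it expected the cis alkene to trim a little off.

Unless something else is named, barriers are counted from the reactant at its lowest located minimum and given in electronic energy, in the gas phase, at ωB97M-V/def2-TZVP//B3LYP-D3(BJ)/def2-SVP. The calculation arrives at a barrier of 24.8 kcal/mol in electronic energy above the reactant at its lowest located minimum at ωB97M-V/def2-TZVP//B3LYP-D3(BJ)/def2-SVP in the gas phase. The blind forecast of 27.0 kcal/mol for the barrier in electronic energy above the reactant at its lowest located minimum at ωB97M-V/def2-TZVP//B3LYP-D3(BJ)/def2-SVP in the gas phase came out 2.2 kcal/mol too high.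

Now the kind of energy. Zero-point energy comes in with a barrier of 23.2 kcal/mol in electronic energy with zero-point energy above the reactant at its lowest located minimum at ωB97M-V/def2-TZVP//B3LYP-D3(BJ)/def2-SVP in the gas phase. Enthalpy stands next, with a barrier of 23.4 kcal/mol in enthalpy above the reactant at its lowest located minimum at ωB97M-V/def2-TZVP//B3LYP-D3(BJ)/def2-SVP in the gas phase. Free energy brings a barrier of 21.9 kcal/mol in free energy (harmonic, 1 atm) above the reactant at its lowest located minimum at ωB97M-V/def2-TZVP//B3LYP-D3(BJ)/def2-SVP in the gas phase. The treatment of low modes after Grimme places the entropy of each vibration between that of a harmonic oscillator and that of a free rotor, the softer the vibration the closer to the rotor, while zero-point energy and enthalpy stay harmonic. That treatment yields a barrier of 22.7 kcal/mol in free energy (low modes after Grimme, 1 atm) above the reactant at its lowest located minimum at ωB97M-V/def2-TZVP//B3LYP-D3(BJ)/def2-SVP in the gas phase. The other standard state carries a barrier of 21.9 kcal/mol in free energy (harmonic, 1 M) above the reactant at its lowest located minimum at ωB97M-V/def2-TZVP//B3LYP-D3(BJ)/def2-SVP in the gas phase and a barrier of 22.7 kcal/mol in free energy (low modes after Grimme, 1 M) above the reactant at its lowest located minimum at ωB97M-V/def2-TZVP//B3LYP-D3(BJ)/def2-SVP in the gas phase.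

The level of theory comes next. The barrier in electronic energy above the reactant at its lowest located minimum in the gas phase, always with the saddle point and the minima on both sides as optimised at B3LYP-D3(BJ)/def2-SVP, comes to 19.3 kcal/mol at B3LYP-D3(BJ)/def2-SVP, 16.5 kcal/mol at B3LYP-D3(BJ)/def2-TZVP, 26.0 kcal/mol at M06-2X/6-311+G(d,p), 23.0 kcal/mol at ωB97X-D/6-311+G(d,p) and 24.8 kcal/mol at ωB97M-V/def2-TZVP. One shift keeps the functional: going from B3LYP-D3(BJ)/def2-SVP to B3LYP-D3(BJ)/def2-TZVP//B3LYP-D3(BJ)/def2-SVP, in electronic energy in the gas phase, lowers the barrier, counted from the reactant at its lowest located minimum, by 2.8 kcal/mol. Another changes it: going from B3LYP-D3(BJ)/def2-SVP to M06-2X/6-311+G(d,p)//B3LYP-D3(BJ)/def2-SVP, in electronic energy in the gas phase, raises the barrier, counted from the reactant at its lowest located minimum, by 6.7 kcal/mol. A third changes it as well: going from B3LYP-D3(BJ)/def2-SVP to ωB97X-D/6-311+G(d,p)//B3LYP-D3(BJ)/def2-SVP, in electronic energy in the gas phase, raises the barrier, counted from the reactant at its lowest located minimum, by 3.7 kcal/mol.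

The step leads to the product. The path ends with a reaction energy of -36.6 kcal/mol in electronic energy between the minima at the two ends of the path at ωB97M-V/def2-TZVP//B3LYP-D3(BJ)/def2-SVP in the gas phase. The geometry's own level has a reaction energy of -38.0 kcal/mol in electronic energy between the minima at the two ends of the path at B3LYP-D3(BJ)/def2-SVP in the gas phase. The step also carries a reaction energy of -40.6 kcal/mol in electronic energy between the reactant and the product, each at its lowest located minimum at ωB97M-V/def2-TZVP//B3LYP-D3(BJ)/def2-SVP in the gas phase. The blind forecast of -25.0 kcal/mol for the reaction energy in electronic energy between the reactant and the product, each at its lowest located minimum at ωB97M-V/def2-TZVP//B3LYP-D3(BJ)/def2-SVP in the gas phase came out 15.6 kcal/mol too high.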